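`COC/[CH:2]=[S+:3]/[O-:7].C[C:5]#[C:1]c1ccoc1`

The position that varies in this series is the group on C2, and four groups are tried there: methoxymethyl, methyl, cyanomethyl and cyclopropyl. C2 is the carbon doubly bonded to sulfur in the methoxymethyl partner `COC/[CH:2]=[S+:3]/[O-:7]`, where S3 carries a formal positive charge and O7 a formal negative charge. The other partner, `C[C:5]#[C:1]c1ccoc1`, stays the same in all four members: an alkyne with a methyl group on C5 and a furan ring on C1. Written out for the methoxymethyl member, the reaction is `COC/[CH:2]=[S+:3]/[O-:7].C[C:5]#[C:1]c1ccoc1>>COC[C@H:2]1[S:3][O:7][C:1](c2ccoc2)=[C:5]1C`.

Every member shares the same changes at the reacting atoms. Two bonds form, C2-C5 and O7-C1. C2-S3 drops to a single bond, and C5-C1 drops from the triple bond of the alkyne to a double bond. At the transition state the reacting atoms form a ring of five atoms in all four members. The drawn product, `COC[C@H:2]1[S:3][O:7][C:1](c2ccoc2)=[C:5]1C`, carries a five-membered ring that runs from C2 through S3, O7, C1 and C5 and back to C2. The formal charges on S3 and O7 are gone in this structure. C2 keeps its hydrogen and its varied group, and in the product it is a ring atom with four single bonds, next to the methyl-bearing C5.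

The varied group therefore sits directly on a reacting atom, and the members differ at no other place. In all four, the atom attached to C2 is a carbon. As drawn, the groups fall into two pairs. In the methoxymethyl and cyanomethyl members that carbon is a methylene, which bears an oxygen with a methyl group in one case and a cyano group in the other. In the methyl and cyclopropyl members the group holds carbon and hydrogen alone: the attached carbon bears three hydrogens in the methyl member and is a corner of a three-membered ring in the cyclopropyl member.

Two questions are open. How high is the barrier for each group, and which other quantity changes from member to member alongside it?

What follows is electronic energy at ωB97M-V/def2-TZVP on geometries from B3LYP-D3(BJ)/def2-SVP in the gas phase wherever nothing else is named, with each barrier counted from the separated molecules. Begin with the methoxymethyl and methyl groups: the barrier in electronic energy above the separated molecules at ωB97M-V/def2-TZVP//B3LYP-D3(BJ)/def2-SVP in the gas phase for the methoxymethyl member, 23.3 kcal/mol, and that for the methyl member, 23.3 kcal/mol, are about the same. The cyanomethyl and cyclopropyl groups come next: the barrier in electronic energy above the separated molecules at ωB97M-V/def2-TZVP//B3LYP-D3(BJ)/def2-SVP in the gas phase for the cyanomethyl member, 22.4 kcal/mol, is lower than that for the cyclopropyl member, 24.0 kcal/mol. The calculation finds a range of 1.6 kcal/mol between the lowest and the highest value of the barrier in electronic energy above the separated molecules at ωB97M-V/def2-TZVP//B3LYP-D3(BJ)/def2-SVP in the gas phase in the series.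

The reaction energy is the first quantity to place beside these barriers. All four starting partners differ in the group on C2 alone, and so do all four products. How does the energy of the whole reaction run across the groups? Over the four reactions, in rising order of the reaction energy in electronic energy between the separate, relaxed molecules of the two sides at ωB97M-V/def2-TZVP//B3LYP-D3(BJ)/def2-SVP in the gas phase: the cyanomethyl member, -54.1 kcal/mol; the methoxymethyl member, -50.5 kcal/mol, and the cyclopropyl member, -49.9 kcal/mol, and the methyl member, -49.5 kcal/mol, about the same.

Each group stands on C2, one end of the new carbon-carbon bond. The distance across that bond at the transition state is the next thing to compare. The optimised structures have a C2-C5 distance of 2.15 Å at the transition state of the methoxymethyl member and a C2-C5 distance of 2.17 Å at the transition state of the methyl member. The two other groups give a C2-C5 distance of 2.19 Å at the transition state of the cyanomethyl member and a C2-C5 distance of 2.21 Å at the transition state of the cyclopropyl member.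

A distance says where the atoms stand; the electrons are a separate question. Bond orders are Wiberg bond orders in the IAO basis, at B3LYP-D3(BJ)/def2-SVP. How far has each new bond come at the transition state? Across the series, the transition state is early in all four members. C2-C5 has covered 38% of the way to its product bond order at the transition state of the methoxymethyl member, and O7-C1 has covered 22% of the way to its product bond order. The cyclopropyl group, with its three-membered ring attached to C2, is the next case to read. C2-C5 has covered 34% of the way to its product bond order at the transition state of the cyclopropyl member, and O7-C1 has covered 25% of the way to its product bond order.

One quantity remains, and it takes both new bonds into a single number for each member. How evenly do C2-C5 and O7-C1 change within each transition state? Over the series, in rising order of the synchronicity at the transition state: the methoxymethyl member, 0.73, and the methyl member, 0.76, and the cyanomethyl member, 0.77, about the same; the cyclopropyl member, 0.83.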